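`C[CH:4]=[N+:1]=[N-:3].C[C:6]#[C:7]c1ccco1`

Notes to self on this pair. Same in both reactions: the alkyne `C[C:6]#[C:7]c1ccco1`, with the furan ring on C7 and a methyl group on C6, and a diazo unit in which C4 is joined through N1 to the terminal N3. The methyl member as drawn is `C[CH:4]=[N+:1]=[N-:3].C[C:6]#[C:7]c1ccco1>>C[C@@H:4]1[N:1]=[N:3][C:7](c2ccco2)=[C:6]1C`. Reading it across, C4-C6 forms and N3-C7 forms. C4-N1 drops to a single bond, and the alkyne carbons C6 and C7 end up joined by a ring double bond. The product `C[C:6]1=[C:7](c2ccco2)[N:3]=[N:1][C@H:4]1C` has a ring of five atoms: C4, C6, C7, N3 and N1.

The one change is the group on C4: methyl in `C[CH:4]=[N+:1]=[N-:3]`, methoxycarbonyl in `COC(=O)[CH:4]=[N+:1]=[N-:3]`, leading to `COC(=O)[C@@H:4]1[N:1]=[N:3][C:7](c2ccco2)=[C:6]1C`. C4 takes part in a new bond, and the group hangs directly on it. The change therefore sits on a reacting atom, and nothing stands between the group and the bond being made there.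

Open questions for later me: what does the swap do to the barrier? Does it show at C4-C6, the new bond on the changed carbon, at N3-C7, on the opposite end of the diazo unit, or at both?

Barrier comes first. What follows is electronic energy at ωB97M-V/def2-TZVP on geometries from B3LYP-D3(BJ)/def2-SVP in the gas phase, with each barrier counted from the separated molecules, wherever nothing else is named. Going from the methyl member to the methoxycarbonyl member raises the barrier in electronic energy above the separated molecules at ωB97M-V/def2-TZVP//B3LYP-D3(BJ)/def2-SVP in the gas phase by 4.5 kcal/mol, from 16.2 kcal/mol to 20.7 kcal/mol.

Now the two transition states, one bond at a time. By bond order is meant the Wiberg bond order in the IAO basis, by charge the IAO charge, at B3LYP-D3(BJ)/def2-SVP. Begin at the carbon that carries the group, with C4-C6 and the alkyne carbons it touches. The two members are about the same in the C4-C6 distance, the charge on C6 and the charge on C7, all at the transition state.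

Next, the other new bond, N3-C7. N3-C7 at the transition state of the methoxycarbonyl member, 2.27 Å, is shorter than that bond at the transition state of the methyl member, 2.40 Å.

What about the charge on the two ends of the diazo unit? At the carbon end, the charge on C4 at the transition state of the methyl member, -0.13 e, is more positive than that at the transition state of the methoxycarbonyl member, -0.18 e. At the nitrogen end, the charge on N3 at the transition state of the methoxycarbonyl member, -0.03 e, is more positive than that at the transition state of the methyl member, -0.08 e.

Where on the path do the saddle points stand? The transition state is early in both members.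

And where does each reaction end? The reaction energy in electronic energy between the separate, relaxed molecules of the two sides at ωB97M-V/def2-TZVP//B3LYP-D3(BJ)/def2-SVP in the gas phase for the methyl member, -59.7 kcal/mol, is lower than that for the methoxycarbonyl member, -49.3 kcal/mol.

What do the two barriers look like on the geometry's own level? The barrier in electronic energy above the separated molecules at B3LYP-D3(BJ)/def2-SVP in the gas phase for the methoxycarbonyl member, 16.6 kcal/mol, is higher than that for the methyl member, 13.3 kcal/mol.

Does the barrier go along with the N3-C7 distance at the transition state here?

In this pair the lower barrier in electronic energy above the separated molecules at ωB97M-V/def2-TZVP//B3LYP-D3(BJ)/def2-SVP in the gas phase goes with the longer N3-C7 distance at the transition state.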